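`C[SiH2:2][C:1](c1ccc(F)cc1)=[O:8]`

The question is how high the barrier of this step stands, and what each quoted value of it counts. C1 carries the carbonyl oxygen O8, the para-fluorophenyl ring and Si2, and Si2 carries a methyl group and two hydrogens, in `C[SiH2:2][C:1](c1ccc(F)cc1)=[O:8]>>C[SiH2:2][O:8][C:1]c1ccc(F)cc1`. The step drawn here, read from left to right, is a 1,2-shift of silicon from carbon to oxygen in an acylsilane. Si2-O8 forms and Si2-C1 breaks, which leaves C1 with two neighbours, O8 and the ring. C1-O8 drops to a single bond.

From the structures one would expect the preference of silicon for oxygen to drive the shift. That gain would be set against the loss of a carbon-oxygen double bond and the making of a divalent carbon. The oxygen lone pair and the aryl ring should soften that carbon. The forecaster concluded that the product would lie above the acylsilane. The forecaster pictured the silyl group bending over O8 with the silicon-carbon bond stretching. It reasoned that silicon could become pentacoordinate-like in the bridge and lower the cost.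

For all that follows, the level is ωB97M-V/def2-TZVP//B3LYP-D3(BJ)/def2-SVP in the gas phase, the energies are given in electronic energy and a barrier is counted from the reactant at its lowest located minimum, unless something else is named. The calculation gives a barrier of 29.1 kcal/mol above the reactant at its lowest located minimum, in electronic energy at ωB97M-V/def2-TZVP//B3LYP-D3(BJ)/def2-SVP in the gas phase. As for this height, the blind forecast of 30.0 kcal/mol for the barrier in electronic energy above the reactant at its lowest located minimum at ωB97M-V/def2-TZVP//B3LYP-D3(BJ)/def2-SVP in the gas phase was 0.9 kcal/mol too high, which counts as a hit.

The kind of energy comes next. Zero-point energy enters with a barrier of 28.4 kcal/mol above the reactant at its lowest located minimum, in electronic energy with zero-point energy at ωB97M-V/def2-TZVP//B3LYP-D3(BJ)/def2-SVP in the gas phase. Enthalpy brings a barrier of 27.9 kcal/mol above the reactant at its lowest located minimum, in enthalpy at ωB97M-V/def2-TZVP//B3LYP-D3(BJ)/def2-SVP in the gas phase. Free energy brings a barrier of 29.2 kcal/mol above the reactant at its lowest located minimum, in free energy (harmonic, 1 atm) at ωB97M-V/def2-TZVP//B3LYP-D3(BJ)/def2-SVP in the gas phase. The treatment of the low modes gives a barrier of 28.9 kcal/mol above the reactant at its lowest located minimum, in free energy (low modes after Grimme, 1 atm) at ωB97M-V/def2-TZVP//B3LYP-D3(BJ)/def2-SVP in the gas phase. The standard state of a free energy for a dissolved species is the reference concentration at which that free energy is counted. The molar standard state gives a barrier of 29.2 kcal/mol above the reactant at its lowest located minimum, in free energy (harmonic, 1 M) at ωB97M-V/def2-TZVP//B3LYP-D3(BJ)/def2-SVP in the gas phase, and with the low modes treated it gives a barrier of 28.9 kcal/mol above the reactant at its lowest located minimum, in free energy (low modes after Grimme, 1 M) at ωB97M-V/def2-TZVP//B3LYP-D3(BJ)/def2-SVP in the gas phase.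

The starting point of the count is the last thing to settle. The other starting point gives a barrier of 29.1 kcal/mol above the minimum at the reactant end of the path, in electronic energy at ωB97M-V/def2-TZVP//B3LYP-D3(BJ)/def2-SVP in the gas phase.

Now to where the step leads. The path ends with a 25.5 kcal/mol reaction energy between the minima at the two ends of the path, in electronic energy at ωB97M-V/def2-TZVP//B3LYP-D3(BJ)/def2-SVP in the gas phase. The step has a 25.5 kcal/mol reaction energy between the reactant and the product, each at its lowest located minimum, in electronic energy at ωB97M-V/def2-TZVP//B3LYP-D3(BJ)/def2-SVP in the gas phase. The geometry level has a 32.2 kcal/mol reaction energy between the minima at the two ends of the path, in electronic energy at B3LYP-D3(BJ)/def2-SVP in the gas phase. The blind forecast of 14.0 kcal/mol for the reaction energy in electronic energy between the reactant and the product, each at its lowest located minimum at ωB97M-V/def2-TZVP//B3LYP-D3(BJ)/def2-SVP in the gas phase was 11.5 kcal/mol too low.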